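`[CH2:2]=[N+:7]=[N-:6].C/[CH:3]=[CH:9]/CO`

Student: If I quote a barrier for this cycloaddition, how far does the number depend on the level I name?

Tutor: Begin with the ring of five reacting atoms at the saddle point: C2, N7 and N6 from `[CH2:2]=[N+:7]=[N-:6]`, and C3 and C9 from `C/[CH:3]=[CH:9]/CO`. Read the drawn structures. C2 is the methylene end of the three-atom partner, N7 is its middle atom with the formal positive charge, and N6 is the terminal atom with the formal negative charge. In the alkene, C3 bears the methyl group and C9 bears the hydroxymethyl group. Two bonds form: C2-C3 is a new bond, and N6-C9 is a new bond. C2-N7 drops to a single bond, and C3-C9 drops to a single bond as well. What results is `C[C@@H:3]1[CH2:2][N:7]=[N:6][C@H:9]1CO`, a ring in which the methyl and hydroxymethyl groups stand on neighbouring carbon atoms.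

The saddle point and the minima on both sides were optimised at B3LYP-D3(BJ)/def2-SVP in the gas phase. Every other level here is a single point on those structures. That leaves your question in two parts. How high is the barrier at each level? And by how much does each level differ from the geometry's own?

A convention comes before any energy: barriers are counted from the separated molecules; unless something else is named they are given in electronic energy, in the gas phase, at B3LYP-D3(BJ)/def2-SVP.

Now the barriers, taken by the names of the levels. For the geometry's own level the calculation finds a 13.2 kcal/mol barrier in electronic energy above the separated molecules at B3LYP-D3(BJ)/def2-SVP in the gas phase. The next level yields a 17.8 kcal/mol barrier in electronic energy above the separated molecules at B3LYP/6-31G(d)//B3LYP-D3(BJ)/def2-SVP in the gas phase. Next in the list stands a 12.7 kcal/mol barrier in electronic energy above the separated molecules at PBE0-D3(BJ)/def2-SVP//B3LYP-D3(BJ)/def2-SVP in the gas phase. With the other basis set in the name, the result is a 14.4 kcal/mol barrier in electronic energy above the separated molecules at PBE0-D3(BJ)/def2-TZVP//B3LYP-D3(BJ)/def2-SVP in the gas phase. A further single point has an 18.7 kcal/mol barrier in electronic energy above the separated molecules at M06-2X/def2-TZVP//B3LYP-D3(BJ)/def2-SVP in the gas phase. The remaining one comes to a 16.7 kcal/mol barrier in electronic energy above the separated molecules at ωB97X-D/6-311+G(d,p)//B3LYP-D3(BJ)/def2-SVP in the gas phase.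

The reaction energies are a separate matter. The optimised structures give a -35.5 kcal/mol reaction energy in electronic energy between the separate, relaxed molecules of the two sides at B3LYP-D3(BJ)/def2-SVP in the gas phase. The single points run from a -33.8 kcal/mol reaction energy in electronic energy between the separate, relaxed molecules of the two sides at B3LYP/6-31G(d)//B3LYP-D3(BJ)/def2-SVP in the gas phase to a -43.6 kcal/mol reaction energy in electronic energy between the separate, relaxed molecules of the two sides at PBE0-D3(BJ)/def2-SVP//B3LYP-D3(BJ)/def2-SVP in the gas phase.

Now the second part of your question, in the same order of levels. Going from B3LYP-D3(BJ)/def2-SVP to B3LYP/6-31G(d)//B3LYP-D3(BJ)/def2-SVP, in electronic energy in the gas phase, raises the barrier, counted from the separated molecules, by 4.6 kcal/mol. Going from B3LYP-D3(BJ)/def2-SVP to PBE0-D3(BJ)/def2-SVP//B3LYP-D3(BJ)/def2-SVP, in electronic energy in the gas phase, moves the barrier, counted from the separated molecules, by 0.5 kcal/mol, which counts as about the same. Going from B3LYP-D3(BJ)/def2-SVP to PBE0-D3(BJ)/def2-TZVP//B3LYP-D3(BJ)/def2-SVP, in electronic energy in the gas phase, raises the barrier, counted from the separated molecules, by 1.2 kcal/mol. Going from B3LYP-D3(BJ)/def2-SVP to M06-2X/def2-TZVP//B3LYP-D3(BJ)/def2-SVP, in electronic energy in the gas phase, raises the barrier, counted from the separated molecules, by 5.5 kcal/mol. Going from B3LYP-D3(BJ)/def2-SVP to ωB97X-D/6-311+G(d,p)//B3LYP-D3(BJ)/def2-SVP, in electronic energy in the gas phase, raises the barrier, counted from the separated molecules, by 3.6 kcal/mol.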